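Question: in the step `CN=[C:7]=[N:8]C.c1ccc([C:2](=[O:1])[OH:6])nc1>>C/N=[C:7](/[NH:8]C)[O:1][C:2](c1ccccn1)=[O:6]`, which bonds are made and broken, and how does the step stand within its class?

Answer: N8-H6 and C7-O1 have to be made, and O6-H6 has to be broken. As drawn, from left to right, this step is an addition of a carboxylic acid to a carbodiimide over a ring of six, giving the O-acylisourea.

The left side holds two molecules. One is dimethylcarbodiimide, in which the central carbon C7 carries two double bonds, one to N8 and one to a second nitrogen, and each nitrogen bears a methyl group. The other is a carboxylic acid on a pyridine ring. Its carboxyl carbon C2 carries the carbonyl oxygen O1 and the hydroxyl oxygen O6, which bears H6, and C2 is attached to the ring carbon next to the ring nitrogen.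

The right side holds one molecule, in which O1 bridges C2 and C7. H6 passes from O6 to N8, which then bears the former H6 and its methyl group. N8-C7 drops to a single bond. O1-C2 drops to a single bond, and C2-O6 rises to a double bond. O6 is the carbonyl oxygen of the product. C7 is bonded to O1, to N8 and, by a double bond, to the second nitrogen, and it carries no hydrogen on either side.

Electronic energies in the gas phase are used throughout; each reaction energy is taken between the separate, relaxed molecules of the two sides; both levels are run on one set of geometries, from B3LYP-D3(BJ)/def2-SVP. For this step the calculation gives a reaction energy of -21.4 kcal/mol at B3LYP-D3(BJ)/def2-SVP and of -18.9 kcal/mol at ωB97M-V/def2-TZVP: the reaction energy shifts by +2.5 kcal/mol. Over 49 counted steps of this class, the median shift is +2.3 kcal/mol, with eight of ten between +2.0 kcal/mol and +3.1 kcal/mol; this step is among those counted and lies inside that span. For a further step in this class, add 2.3 kcal/mol to the value at B3LYP-D3(BJ)/def2-SVP, and the result estimates that step's reaction energy at ωB97M-V/def2-TZVP, allowing 0.8 kcal/mol, that span's farthest reach from its median; that margin is on the change of level alone. On this step: -21.4 kcal/mol plus 2.3 kcal/mol gives -19.1 kcal/mol, against -18.9 kcal/mol at ωB97M-V/def2-TZVP, 0.2 kcal/mol away, inside the margin.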